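Start at the reactant end of the path, with the molecule as drawn and every bond in place. The reaction is `C[C:5](CCC#N)([CH3:8])[N+:7](C)(C)[O-:4]>>C[C:5](CCC#N)=[CH2:8].C[N:7](C)[OH:4]`. I read a scheme like this the way I read any on my desk: atoms first, numbers afterwards. On the left, N7 carries a formal plus charge and is bound to two methyl groups, to O4 with a formal minus charge, and to C5. C5 holds four groups: N7, the methyl carbon C8, a second methyl group and a two-carbon chain that ends in the cyano group. On the right stand two separate molecules. One has a double bond between C5 and C8, with the chain and the cyano group still on C5. The other has N7 with its two methyl groups and O4, and the former H8 is bound to O4. As drawn, from left to right, this step is a Cope elimination.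

Laying the two sides next to each other, I count the changes. H8 moves from C8 to O4, so H8-C8 breaks and H8-O4 forms. C5-N7 breaks as well, so the one molecule becomes two. C8-C5 rises to a double bond. The cyano group and its chain stay as drawn on both sides.

For the path itself, unless the sentence names something else, read every energy as electronic energy at B3LYP-D3(BJ)/def2-SVP in the gas phase and every barrier as measured from the minimum at the reactant end of the path. Likewise, by bond order is meant the Wiberg bond order in the IAO basis.

The atoms to watch are H8, C8, O4 and N7, and in the calculation the point at 50% of the stretch of the path in which the bonds change has an electronic energy at B3LYP-D3(BJ)/def2-SVP in the gas phase of 14.3 kcal/mol above the minimum at the reactant end of the path, with 1.54 Å for H8-O4 (bond order 0.20), 1.17 Å for H8-C8 (0.72), 2.16 Å for C5-N7 (0.44).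

Where does the transition state lie? The transition state is reached at 57% of the stretch of the path in which the bonds change. Judged by how far the bond changes have come at the transition state, 47% on average (under 40% early, over 60% late), the transition state is central; the per cent of the stretch says where it lies on the way, which is another measure.

How high is that top? The climb comes out as a 15.3 kcal/mol barrier above the minimum at the reactant end of the path, in electronic energy at B3LYP-D3(BJ)/def2-SVP in the gas phase. Beside it stands a 25.7 kcal/mol barrier above the minimum at the reactant end of the path, in electronic energy at ωB97M-V/def2-TZVP//B3LYP-D3(BJ)/def2-SVP in the gas phase.

Do H8-C8 and H8-O4 change as a pair, or one and then the other? Along the path H8-C8 and H8-O4 change together. And at the transition state, which of these two has come further? H8-C8 and H8-O4 are about equally far along at the transition state.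

Now turn back to H8, O4 and C5-N7: the point at 75% of the stretch of the path in which the bonds change has an electronic energy at B3LYP-D3(BJ)/def2-SVP in the gas phase of 5.2 kcal/mol above the minimum at the reactant end of the path, with 1.00 Å for H8-O4 (bond order 0.74), 1.74 Å for H8-C8 (0.12), 2.37 Å for C5-N7 (0.13). At 75% of that stretch the path is not yet at its end: the energy there lies 10.4 kcal/mol above the minimum at the product end of the path. The calculation gives a reaction energy of -5.2 kcal/mol between the minima at the two ends of the path, in electronic energy at B3LYP-D3(BJ)/def2-SVP in the gas phase.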